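What the forecaster could see was the two drawn structures, the bonds that change, the level and the medium; it could see none of the numbers of the calculation. The reaction on the page is `[CH:6]#[N+:9][NH-:8].N#C[C:1]1=[CH:4]C(=O)C=CC1=O>>N#C[C@@:1]12C(=O)C=CC(=O)[C@@H:4]1[CH:6]=[N:9][NH:8]2`. The step drawn here, read from left to right, is a 1,3-dipolar cycloaddition of a nitrile imine to an alkene. Partner A is `[CH:6]#[N+:9][NH-:8]`, which bears C6, N8 and N9, and partner B is `N#C[C:1]1=[CH:4]C(=O)C=CC1=O`, which bears C1 and C4.

Start with the drawing. Partner A is a short chain of three heavy atoms: C6 carries one hydrogen and a triple bond to N9, N9 bears the formal plus charge, and N8 bears the formal minus charge and one hydrogen. Partner B is a six-membered ring with two carbonyl groups. C1 carries the cyano group, C4 carries a hydrogen, and each of these two alkene carbons sits next to a carbonyl carbon. Two bonds form, C6-C4 and N8-C1, while C4-C1 drops to a single bond and C6-N9 drops to a double bond. The product has a five-membered ring of C1, C4, C6, N9 and N8 fused onto the six-membered ring, and C1 ends up holding the cyano group, a carbonyl carbon, C4 and N8.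

The forecaster thought the double bond of partner B strongly activated by the cyano group and the carbonyl groups. The forecaster reasoned that C4 was the more electrophilic end of that bond, and that C6 was the more nucleophilic end of partner A. It reasoned that C6-C4 should be the shorter forming bond at the transition state and N8-C1 the clearly longer one. The forecaster judged that a small orbital gap should help, and that bending the straight dipole should cost some energy. The forecaster inferred its barrier above the complex from those two effects. The forecaster expected long forming bonds and an exothermic ring closure, and it expected the transition state to resemble the reactants and to lie early.

Now the calculation. The optimised saddle point has a single imaginary frequency of 315i cm-1, and the path runs in one stage. What does the motion across that saddle point look like? C6-C4 makes up 78% of the stretching of the two forming bonds in the imaginary mode, and N8-C1 makes up 22% of the stretching of the two forming bonds in the imaginary mode.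

The carbon-carbon contact comes next, with a C6-C4 distance of 1.52 Å at the product end of the path and a C6-C4 distance of 2.20 Å at the transition state. The forecast of 2.15 Å for C6-C4 came out 0.05 Å too short, which counts as a hit. The nitrogen-carbon contact has an N8-C1 distance of 1.48 Å at the product end of the path and an N8-C1 distance of 2.51 Å at the transition state. The forecast of 2.55 Å for N8-C1 came out 0.04 Å too long, which counts as a hit.

Distances are one measure, and electrons shared are another. By bond order is meant the Wiberg bond order in the IAO basis, by charge the IAO charge, at B3LYP-D3(BJ)/def2-SVP. The forming bonds show a C6-C4 bond order of 0.30 at the transition state and an N8-C1 bond order of 0.16. The bonds already present in the partners show a C6-N9 bond order of 2.12, a C4-C1 bond order of 1.48 and an N9-N8 bond order of 1.53. The pair of forming bonds has a synchronicity of 0.71 at the transition state. C6-C4 stands at 30% of its change in bond order at the transition state, and N8-C1 stands at 16% of its change in bond order. On average the two forming bonds stand at 23% of their change in bond order. The blind forecast that the transition state would be early holds: the transition state is early.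

That leaves the energy of the step. Unless something else is named, an energy here is an electronic energy with zero-point energy at ωB97M-V/def2-TZVP on geometries from B3LYP-D3(BJ)/def2-SVP in the gas phase, and a barrier is counted from the complex of the two partners. For the separate partners, the gap from the HOMO of partner B to the LUMO of partner A at B3LYP-D3(BJ)/def2-SVP, 7.5 eV, is larger than the gap from the HOMO of partner A to the LUMO of partner B at B3LYP-D3(BJ)/def2-SVP, 2.2 eV. Reaching the saddle point has its price, and the electronic distortion energy of partner A at B3LYP-D3(BJ)/def2-SVP in the gas phase, 9.4 kcal/mol, is larger than that of partner B, 4.0 kcal/mol. Set against that stands an electronic interaction energy of -18.5 kcal/mol between the two distorted partners at the transition state at B3LYP-D3(BJ)/def2-SVP in the gas phase. Across the whole step the calculation has a reaction energy in electronic energy with zero-point energy between the minima at the two ends of the path at ωB97M-V/def2-TZVP//B3LYP-D3(BJ)/def2-SVP in the gas phase that comes to -49.2 kcal/mol. The pass itself comes out as a barrier of 6.1 kcal/mol in electronic energy with zero-point energy above the complex of the two partners at ωB97M-V/def2-TZVP//B3LYP-D3(BJ)/def2-SVP in the gas phase. The blind forecast of 6.0 kcal/mol for the barrier in electronic energy with zero-point energy above the complex of the two partners at ωB97M-V/def2-TZVP//B3LYP-D3(BJ)/def2-SVP in the gas phase came out 0.1 kcal/mol too low, which counts as a hit.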